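Which bonds change in `C(C)(C/[C:5]([O:4][CH2:1][CH:9]=[CH2:3])=[CH:7]/C(N[C@H]1C(OCC1)=O)=O)(C)C>>CC(C[C:5]([C@H:7]([CH2:3][CH:9]=[CH2:1])C(=O)N[C@@H]1CCOC1=O)=[O:4])(C)C`, and how high is the barrier?

Let us read the drawn reactant first. C5 carries a neopentyl group, and it is bonded to O4 and double-bonded to C7. C7 bears an amide carbonyl group. The amide nitrogen carries a five-membered lactone ring. On the other side of O4 stands C1, a methylene group joined to C9, and C9 is double-bonded to the terminal C3.

Now compare the drawn product. C3-C7 forms and C1-O4 breaks. C5-C7 becomes a single bond and O4-C5 turns into a double bond, giving a ketone at C5. C9-C1 rises to a double bond and C3-C9 becomes a single bond.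

The drawing shows the Claisen rearrangement of an allyl enol ether.

The forecaster reasoned that the barrier should lie near that of the unsubstituted parent. The neopentyl group on C5 should lower it slightly by favouring cleavage of the carbon-oxygen bond. Conjugation from the ether oxygen into the amide carbonyl should stabilise the reactant and raise the barrier. The forecaster thought that the same carbonyl should also stabilise the fragment as the bond breaks. These effects should roughly cancel. The forecaster expected C1-O4 to be stretched beyond the parent because of the group at C5 and the stabilised enolate-like fragment. The forecaster judged that C3-C7 should be long at the transition state because the substituted and conjugated C7 would slow its closure slightly.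

Now to the transition state. The optimised structure has 2.27 Å for C3-C7 and 1.92 Å for C1-O4 at the saddle. The guess of 2.30 Å for C3-C7 is 0.03 Å longer than the calculated value. The guess of 1.97 Å for C1-O4 is 0.05 Å longer than the calculated value. For scale, the computation shows a C1-O4 distance of 1.44 Å at the start of the path and C3-C7 at 1.55 Å at the path's product end.

How far have the bonds changed there? Wiberg bond orders come from GFN2-xTB. The saddle point shows a bond order of 0.30 for C3-C7 in the transition structure and a bond order of 0.43 for C1-O4. Around C5, the same structure has a bond order of 1.42 for C5-C7 and a bond order of 1.37 for O4-C5. Around C9, it has a bond order of 1.38 for C9-C1 and a bond order of 1.55 for C3-C9.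

That leaves your second question, the height.

Both geometries and energies are those of OrbMol v2, which is a neural network potential.

The zero is the reactant-side minimum, with gas-phase electronic energy, unless said otherwise. The step has a barrier of 25.7 kcal/mol. The blind guess of 29.0 kcal/mol for the barrier lies 3.3 kcal/mol over the calculated value. Last comes a reaction energy that comes to -19.4 kcal/mol from the first minimum to the last. The path was followed from a single initial conformer. The potential was fitted to ωB97M-V/def2-TZVPD. To agree with DFT on like steps, the energy of the saddle point was lowered by three tenths of a kcal/mol.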